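The reactant `C[C@H:4]1[O:5]C[C:6]1=O` is a four-membered ring made of one oxygen and three carbons. C4 carries a methyl group and the hydrogen H4, and it is bonded within the ring to the oxygen O5 on one side and to C6 on the other. C6 is the ketone carbon of the ring, and a methylene group links it back to O5. In the product `C[C-:4]=[O+:5]C[CH:6]=O` the ring is open. The former H4 now sits on C6, which has become an aldehyde carbon, while C4 is drawn with a negative formal charge and O5 with a positive one. Three drawn bonds change: C6-H4 forms, C4-H4 breaks, and C4-C6 breaks. The drawn bond C4-O5 rises to a double bond. The reacting atoms C4, H4 and C6 make up a ring of three atoms at the transition state.

From the structures alone one would expect a costly step. The forecaster reasoned that a product with separated charges should sit high above a neutral ring ketone when no solvent is present, so that the barrier should be large. The forecaster pictured H4 being handed to the carbonyl carbon as a hydride, and it reasoned that the ring bond would lengthen and cleave only once that transfer was largely done. The forecaster concluded that the path would therefore run in two stages through a single saddle point. The forecaster argued that so endothermic a step should have a late transition state.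

Two conventions are needed to follow the path: unless something else is named, an energy here is an electronic energy at B3LYP-D3(BJ)/def2-SVP in the gas phase, and a barrier is counted from the minimum at the reactant end of the path, and bond orders are Wiberg bond orders in the IAO basis. The first thing to ask is how the two bonds to H4 relate to each other. The calculation gives that along the path C4-H4 and C6-H4 change together. Where does the ring bond stand relative to the hydrogen? On the sequence: the blind forecast that C6-H4 would change before C4-C6 along the path holds: along the path C4-C6 lags behind C6-H4. On the shape of the path: the forecast that the path would run in two stages does not hold: along the path the bonds change in one stage.

Where does the top of the path lie? According to the calculation, the transition state comes at 48% of the stretch of the path in which the bonds change. A point close to it shows where H4 stands between its two carbons and what remains of the ring bond there: 51% into the stretch of the path in which the bonds change, the electronic energy at B3LYP-D3(BJ)/def2-SVP in the gas phase stands at 58.3 kcal/mol above the minimum at the reactant end of the path; C6-H4 is 1.15 Å long (bond order 0.82), C4-H4 is 2.10 Å long (0.06), C4-C6 is 1.82 Å long (0.59). On the position of the saddle point: the blind forecast that the transition state would be late holds: judged by how far the bond changes have come, the transition state is late.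

How high is the climb? The calculation gives a barrier of 58.4 kcal/mol in electronic energy above the minimum at the reactant end of the path at B3LYP-D3(BJ)/def2-SVP in the gas phase. Single-point energies on the same geometries give a barrier of 58.9 kcal/mol in electronic energy above the minimum at the reactant end of the path at ωB97M-V/def2-TZVP//B3LYP-D3(BJ)/def2-SVP in the gas phase. On the height: the blind forecast of 58.0 kcal/mol for the barrier in electronic energy above the minimum at the reactant end of the path at B3LYP-D3(BJ)/def2-SVP in the gas phase came out 0.4 kcal/mol too low, which counts as a hit.

What is left to look at beyond the saddle point is the separation of C4 and C6 and the energy near the product end of the stretch. There, 97% into the stretch of the path in which the bonds change, the electronic energy at B3LYP-D3(BJ)/def2-SVP in the gas phase stands at 50.4 kcal/mol above the minimum at the reactant end of the path; C6-H4 is 1.12 Å long (bond order 0.89), C4-H4 is 2.49 Å long (0.01), C4-C6 is 2.30 Å long (0.19).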